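The forecaster's first thought on seeing the two structures was of which end of each molecule should meet which. The reaction as drawn is `Clc1ccccc1/[CH:9]=[S+:4]/[O-:2].CS[CH:1]=[CH2:8]>>CS[C@H:1]1[C@H:9](c2ccccc2Cl)[S:4][O:2][CH2:8]1`. As drawn, from left to right, this step is a 1,3-dipolar cycloaddition of a sulfine (a thiocarbonyl oxide) to an alkene. Partner A is `[O-:2]/[S+:4]=[CH:9]/c1ccccc1Cl`, which bears O2, S4 and C9, and partner B is `[CH2:8]=[CH:1]SC`, which bears C1 and C8. In partner A, C9 carries the chlorophenyl ring and is doubly bonded to S4, while O2 on S4 bears the formal negative charge and S4 the formal positive one. In partner B, C1 carries the methylthio group and is doubly bonded to C8, a methylene end. Two bonds form, C9-C1 and O2-C8, and so a five-membered ring of O2, S4, C9, C1 and C8 closes. C9-S4 and C1-C8 each drop to a single bond.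

The forecaster reasoned that the methylthio group on C1 would make C8 the electron-rich end of the alkene. It reasoned that O2, with its negative charge, would be the most nucleophilic site of the sulfine. The forecaster concluded that O2-C8 should be clearly shorter than C9-C1 at the transition state. It expected a partial positive charge at C1 to be soothed by the adjacent sulfur. A partial negative charge should spread over C9, S4 and the chloroaryl ring. The forecaster judged partner A a fairly reactive dipole and partner B a willing reaction partner. It expected the polar charge separation to stabilise the transition state. The forecaster concluded that these features should ease the climb from the preformed complex. It pictured one forming bond as well developed and the other as still long. The charge distribution should resemble a zwitterionic intermediate more than the product. The forecaster concluded that the transition state should be central.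

The lengths of the two new bonds at the saddle point are the natural place to begin. The calculation finds C9-C1 measuring 2.28 Å at the transition state. The forecast of 2.50 Å for C9-C1 is 0.22 Å longer than the calculated value. The optimised structure has O2-C8 measuring 2.01 Å. The forecast of 2.00 Å for O2-C8 is 0.01 Å shorter than the calculated value and counts as a hit. The finished ring has C9-C1 measuring 1.54 Å at the product end of the path and O2-C8 measuring 1.43 Å.

Lengths alone leave open how the electrons have moved, and bond orders speak to that. The bond orders are of Wiberg's kind, in the IAO basis and the charges are IAO charges, at B3LYP-D3(BJ)/def2-SVP. The two new bonds show a C9-C1 bond order of 0.34 at the transition state and an O2-C8 bond order of 0.41. The bonds inside the partners show a C9-S4 bond order of 1.26, a C1-C8 bond order of 1.47 and an O2-S4 bond order of 1.11. C9-C1 has made 34% of its change in bond order, and O2-C8 has made 42% of its change in bond order. The two forming bonds have made 38% of their change in bond order on average, and the calculation adds a synchronicity of 0.90 at the transition state. The blind forecast that the transition state would be central does not hold: this is an early transition state. Along the path the bonds change in one stage.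

Orbital energies of the separate partners belong here as well. The calculation places the HOMO of partner A at -6.3 eV at B3LYP-D3(BJ)/def2-SVP and the LUMO of partner A at -2.7 eV at B3LYP-D3(BJ)/def2-SVP. Partner B has the HOMO of partner B at -5.8 eV at B3LYP-D3(BJ)/def2-SVP and the LUMO of partner B at 0.1 eV at B3LYP-D3(BJ)/def2-SVP. The gap from the HOMO of partner A to the LUMO of partner B at B3LYP-D3(BJ)/def2-SVP, 6.4 eV, is larger than the gap from the HOMO of partner B to the LUMO of partner A at B3LYP-D3(BJ)/def2-SVP, 3.1 eV. The flow of charge at the saddle point can be read from the partners as wholes. Partner A has taken up 0.12 e of charge at the transition state, and partner B has given up 0.12 e of charge at the transition state.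

What remains is the energy of the path. Unless something else is named, an energy here is an electronic energy at ωB97M-V/def2-TZVP on geometries from B3LYP-D3(BJ)/def2-SVP in the gas phase, and a barrier is counted from the complex of the two partners. The transition state computed for this step is the exo one. The step carries a -26.6 kcal/mol reaction energy in electronic energy between the minima at the two ends of the path at ωB97M-V/def2-TZVP//B3LYP-D3(BJ)/def2-SVP in the gas phase. For the climb to the saddle point, the calculation gives a barrier of 27.2 kcal/mol in electronic energy above the complex of the two partners at ωB97M-V/def2-TZVP//B3LYP-D3(BJ)/def2-SVP in the gas phase. The blind forecast of 14.0 kcal/mol for the barrier in electronic energy above the complex of the two partners at ωB97M-V/def2-TZVP//B3LYP-D3(BJ)/def2-SVP in the gas phase lies 13.2 kcal/mol under the calculated value.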